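`CCO[C@H:8]([CH:1]=[CH2:5])[O:2][C:9](OC)=[CH2:7]`

Notes to self on this rearrangement. The bonds that have to be made and broken: C7-C5 forms, O2-C8 breaks. Around them, as drawn, C9-O2 rises to a double bond, C8-C1 rises to a double bond, C7-C9 drops to a single bond, and C1-C5 drops to a single bond. Labelled reaction for reference: `CCO[C@H:8]([CH:1]=[CH2:5])[O:2][C:9](OC)=[CH2:7]>>CCO/[CH:8]=[CH:1]\[CH2:5][CH2:7][C:9](OC)=[O:2]`.

Reading the reactant `CCO[C@H:8]([CH:1]=[CH2:5])[O:2][C:9](OC)=[CH2:7]`: C8 carries an ethoxy group, the vinyl unit C1 and C5, and O2. O2 is attached to C9, which carries a methoxy group and the methylene end C7. So the chain runs C5, C1, C8, O2, C9, C7, and the two methylene ends C5 and C7 are the ones to be joined. In the product `CCO/[CH:8]=[CH:1]\[CH2:5][CH2:7][C:9](OC)=[O:2]`, C9 is the carbonyl carbon of a methyl ester, and C8 with C1 makes up an enol ether double bond that still carries the ethoxy group.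

At the saddle point the reacting atoms form a ring of six atoms, and the shape found for it is a boat. The saddle point and the minima on both sides were optimised at B3LYP-D3(BJ)/def2-SVP in the gas phase; the remaining levels are single points on those geometries.

Questions I want answered for later. How high is the barrier at the level of the geometries? What does each of the three remaining levels make of the same saddle point? What comes out for the reaction energy at each?

Convention for these notes: what follows is electronic energy at B3LYP-D3(BJ)/def2-SVP in the gas phase wherever nothing else is named, with each barrier counted from the reactant at its lowest located minimum.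

Starting with the geometry's own level, the optimised structures yield a barrier in electronic energy above the reactant at its lowest located minimum at B3LYP-D3(BJ)/def2-SVP in the gas phase that comes to 16.2 kcal/mol. For the two sides of the step the same structures give a reaction energy of -36.1 kcal/mol in electronic energy between the separate, relaxed molecules of the two sides at B3LYP-D3(BJ)/def2-SVP in the gas phase.

Next, the level whose name differs only by the missing dispersion term. Here I get a barrier in electronic energy above the reactant at its lowest located minimum at B3LYP/def2-SVP//B3LYP-D3(BJ)/def2-SVP in the gas phase that comes to 19.1 kcal/mol. As a shift, set against B3LYP-D3(BJ)/def2-SVP, B3LYP/def2-SVP//B3LYP-D3(BJ)/def2-SVP raises the barrier, counted from the reactant at its lowest located minimum, by 2.9 kcal/mol, both in electronic energy in the gas phase. Alongside stands a reaction energy of -34.7 kcal/mol in electronic energy between the separate, relaxed molecules of the two sides at B3LYP/def2-SVP//B3LYP-D3(BJ)/def2-SVP in the gas phase.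

Then on to another functional with another basis set. The single points come to a barrier in electronic energy above the reactant at its lowest located minimum at M06-2X/6-311+G(d,p)//B3LYP-D3(BJ)/def2-SVP in the gas phase that comes to 23.7 kcal/mol. Worth writing out: set against B3LYP-D3(BJ)/def2-SVP, M06-2X/6-311+G(d,p)//B3LYP-D3(BJ)/def2-SVP raises the barrier, counted from the reactant at its lowest located minimum, by 7.5 kcal/mol, both in electronic energy in the gas phase. For the two sides there is a reaction energy of -33.8 kcal/mol in electronic energy between the separate, relaxed molecules of the two sides at M06-2X/6-311+G(d,p)//B3LYP-D3(BJ)/def2-SVP in the gas phase.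

Final level on my list. The calculation finds a barrier in electronic energy above the reactant at its lowest located minimum at PBE0-D3(BJ)/def2-TZVP//B3LYP-D3(BJ)/def2-SVP in the gas phase that comes to 19.4 kcal/mol. Its companion number is a reaction energy of -35.4 kcal/mol in electronic energy between the separate, relaxed molecules of the two sides at PBE0-D3(BJ)/def2-TZVP//B3LYP-D3(BJ)/def2-SVP in the gas phase. As for the shift, set against B3LYP-D3(BJ)/def2-SVP, PBE0-D3(BJ)/def2-TZVP//B3LYP-D3(BJ)/def2-SVP raises the barrier, counted from the reactant at its lowest located minimum, by 3.3 kcal/mol, both in electronic energy in the gas phase.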